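Hydrogen member: `[CH:1]#[N+:7][S-:3].C[C:4](C)=[CH:9]c1ccoc1>>C[C:4]1(C)[CH:1]=[N:7][S:3][C@H:9]1c1ccoc1`

Methyl member: `C[C:1]#[N+:7][S-:3].C[C:4](C)=[CH:9]c1ccoc1>>C[C:1]1=[N:7][S:3][C@H:9](c2ccoc2)[C:4]1(C)C`

As drawn, from left to right, either reaction is a 1,3-dipolar cycloaddition of a nitrile sulfide to an alkene.

One change separates the two drawings: C1 of the nitrile sulfide carries a hydrogen atom in the hydrogen member and a methyl group in the methyl member. Everything else is the same. That group sits directly on a reacting atom: C1 is one of the carbons that gains a bond. The nitrile sulfide is a three-atom chain of C1, N7 and S3, with a triple bond C1-N7, a formal plus charge on N7 and a formal minus charge on S3. The partner in both members is the same alkene: C4 carries two methyl groups, and C9 carries one hydrogen and a furan ring, joined through a ring carbon that is not adjacent to the oxygen. Note to self: two bonds form, C1-C4 and S3-C9. C4-C9 drops to a single bond. C1-N7, triple in the nitrile sulfide, is drawn double in the product. No drawn bond breaks outright. Each product is a neutral five-membered ring of C1, N7, S3, C9 and C4. C4 is now a ring carbon holding both its methyl groups, C9 is a stereocentre holding the furan ring, and C1 keeps its group: the hydrogen atom in the hydrogen member's product, the methyl group in the methyl member's.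

Two barriers that lie 1.0 kcal/mol or less apart count as too close to call; both levels are asked on one set of geometries, optimised at B3LYP-D3(BJ)/def2-SVP; for either member a barrier is the height above the separated molecules; every barrier below is an electronic energy in the gas phase.

At B3LYP-D3(BJ)/def2-SVP the calculation gives 7.0 kcal/mol for the hydrogen member and 9.2 kcal/mol for the methyl member; the hydrogen member's is the lower by 2.2 kcal/mol.

At B3LYP-D3(BJ)/def2-TZVP the barrier is 9.0 kcal/mol for the hydrogen member and 11.7 kcal/mol for the methyl member, a gap of 2.7 kcal/mol with the hydrogen member as the lower.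

The hydrogen member's barrier moves by +2.0 kcal/mol from B3LYP-D3(BJ)/def2-SVP to B3LYP-D3(BJ)/def2-TZVP, the methyl member's by +2.5 kcal/mol; the gap between the two, counted as the methyl member's barrier less the hydrogen member's, changes from +2.2 kcal/mol to +2.7 kcal/mol, by 0.5 kcal/mol.

Over 522 counted pairs, made of 364 reactions of this class, a gap moves by 0.4 kcal/mol in the median where a barrier moves by 2.7 kcal/mol (sizes alone), and by 0.8 kcal/mol or less in eight pairs of ten; the order that is called at B3LYP-D3(BJ)/def2-SVP, in 284 pairs, stands at B3LYP-D3(BJ)/def2-TZVP in 254, is turned round in none and is too close to call in 30; the count holds this pair too.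

Should a further pair of this class come up, carry the gap over from B3LYP-D3(BJ)/def2-SVP to B3LYP-D3(BJ)/def2-TZVP unchanged and allow 0.8 kcal/mol, which covers eight cases of ten; against a gap's 0.4 kcal/mol, a barrier's own median move is 2.7 kcal/mol: twice as much or more; none of these numbers says how accurate either level is.

This pair's own move of the gap, 0.5 kcal/mol, lies within the 0.8 kcal/mol of eight in ten; the pair's order holds: the hydrogen member has the lower barrier at B3LYP-D3(BJ)/def2-SVP and at B3LYP-D3(BJ)/def2-TZVP.

How often such an estimate holds was counted on some computed cases of the class; for further cases it may hold less often.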